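Start with the drawing, `C[C:3](=[O:6])/[CH:2]=[CH:4]\[O:5][C:1](=O)c1ccc(Br)cc1>>C/[C:3]([O:6][C:1](=O)c1ccc(Br)cc1)=[CH:2]/[CH:4]=[O:5]`, and look at what sits on the reacting atoms. On the left, C1 is an ester carbon: it bears a carbonyl oxygen and a bromophenyl ring, and it is bonded to O5. O5 sits on C4, C4 is double-bonded to C2, and C2 is joined to C3. C3 carries a methyl group and the ketone oxygen O6.

What has to change? O6-C1 forms and O5-C1 breaks. C3-C2 rises to a double bond and C2-C4 drops to a single bond. C4-O5 rises to a double bond and O6-C3 drops to a single bond. The step drawn here, read from left to right, is a 1,5-shift of an acyl group between the two oxygens of an enol ester of a 1,3-dicarbonyl compound.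

What would you expect from the structures alone? The forecaster reasoned that the cis double bond would bring O6 within reach of C1. It pictured C1 turning roughly tetrahedral at a single saddle point. The forecaster expected distortion of the conjugated chain and charge in the ring to cost energy, and it thought the electron-poor ester carbon would lower that cost. And the two ends of the step? The forecaster reasoned that the ketone carbonyl would favour the reactant. It thought the more substituted alkene would favour the product. The forecaster concluded that these effects would nearly cancel and leave the step slightly uphill.

Now you need a convention for the energies: barriers are counted from the reactant at its lowest located minimum; unless something else is named they are given in electronic energy, in the gas phase, at ωB97M-V/def2-TZVP//B3LYP-D3(BJ)/def2-SVP. How high is the climb? The calculation gives a barrier of 20.4 kcal/mol in electronic energy above the reactant at its lowest located minimum at ωB97M-V/def2-TZVP//B3LYP-D3(BJ)/def2-SVP in the gas phase. The blind forecast of 23.0 kcal/mol for the barrier in electronic energy above the reactant at its lowest located minimum at ωB97M-V/def2-TZVP//B3LYP-D3(BJ)/def2-SVP in the gas phase came out 2.6 kcal/mol too high.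

What happens when you change only the level? With the saddle point and the minima on both sides kept as optimised at B3LYP-D3(BJ)/def2-SVP, the barrier in electronic energy above the reactant at its lowest located minimum in the gas phase comes to 19.4 kcal/mol at B3LYP-D3(BJ)/def2-SVP, 18.9 kcal/mol at B3LYP-D3(BJ)/6-31G(d), 23.2 kcal/mol at M06-2X/def2-TZVP, 19.6 kcal/mol at PBE0-D3(BJ)/def2-TZVP and 20.4 kcal/mol at ωB97M-V/def2-TZVP. Take the shifts one at a time, beginning with the small basis set: going from B3LYP-D3(BJ)/def2-SVP to B3LYP-D3(BJ)/6-31G(d)//B3LYP-D3(BJ)/def2-SVP, in electronic energy in the gas phase, moves the barrier, counted from the reactant at its lowest located minimum, by 0.5 kcal/mol, which counts as about the same. Next, going from B3LYP-D3(BJ)/def2-SVP to PBE0-D3(BJ)/def2-TZVP//B3LYP-D3(BJ)/def2-SVP, in electronic energy in the gas phase, moves the barrier, counted from the reactant at its lowest located minimum, by 0.2 kcal/mol, which counts as about the same. And then, going from B3LYP-D3(BJ)/def2-SVP to M06-2X/def2-TZVP//B3LYP-D3(BJ)/def2-SVP, in electronic energy in the gas phase, raises the barrier, counted from the reactant at its lowest located minimum, by 3.8 kcal/mol.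

And if you surround the molecule with a continuum? Going from the gas phase to a conductor-like polarizable continuum model of toluene at B3LYP-D3(BJ)/def2-SVP, in electronic energy, moves the barrier, counted from the reactant at its lowest located minimum, by 0.2 kcal/mol, which counts as about the same. Stay with that solvent and switch the model: going from the gas phase to the SMD (solvation model based on density) continuum model of toluene at B3LYP-D3(BJ)/def2-SVP, in electronic energy, moves the barrier, counted from the reactant at its lowest located minimum, by 0.6 kcal/mol, which counts as about the same. Now change the solvent: going from the gas phase to a conductor-like polarizable continuum model of acetonitrile at B3LYP-D3(BJ)/def2-SVP, in electronic energy, moves the barrier, counted from the reactant at its lowest located minimum, by 0.4 kcal/mol, which counts as about the same. And with the other model of that solvent, going from the gas phase to the SMD (solvation model based on density) continuum model of acetonitrile at B3LYP-D3(BJ)/def2-SVP, in electronic energy, lowers the barrier, counted from the reactant at its lowest located minimum, by 1.2 kcal/mol.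

Where does the step lead? The path ends with a -0.3 kcal/mol reaction energy in electronic energy between the minima at the two ends of the path at B3LYP-D3(BJ)/def2-SVP in the gas phase. It also shows a 0.4 kcal/mol reaction energy in electronic energy between the minima at the two ends of the path at ωB97M-V/def2-TZVP//B3LYP-D3(BJ)/def2-SVP in the gas phase. The step has a 5.5 kcal/mol reaction energy in electronic energy between the separate, relaxed molecules of the two sides at ωB97M-V/def2-TZVP//B3LYP-D3(BJ)/def2-SVP in the gas phase. The blind forecast of 1.5 kcal/mol for the reaction energy in electronic energy between the separate, relaxed molecules of the two sides at ωB97M-V/def2-TZVP//B3LYP-D3(BJ)/def2-SVP in the gas phase came out 4.0 kcal/mol too low.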